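The 1,3-dioxolan-2-yl member: `C[BH-:5](C)[N+:2](C1OCCO1)=[C:1](C)C>>C[B:5](C)[N:2](C1OCCO1)[CH:1](C)C`

The methoxymethyl member: `COC[N+:2]([BH-:5](C)C)=[C:1](C)C>>COC[N:2]([B:5](C)C)[CH:1](C)C`

Taken from left to right as drawn, each of the two reactions is a hydride shift from boron to carbon in the Lewis adduct of a borane and an imine.

Same frame in the 1,3-dioxolan-2-yl member and the methoxymethyl member: N2 is bonded to boron B5 and to carbon C1, and B5 and C1 each bear two methyl groups. The left-hand side of each reaction is one molecule. There, B5 also bears H5 and a formal negative charge, N2 has a formal positive charge, and C1-N2 is drawn as a double bond. The right-hand side is again one molecule, now with no formal charges. For both members, the new bond is H5-C1, B5-H5 breaks, and C1-N2 drops to a single bond. B5 ends up with three bonds, and C1 with four single bonds.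

The one changed group is the third substituent on N2, and it stands on that atom on both sides of each reaction. N2 is itself an atom whose bonds change. In the 1,3-dioxolan-2-yl member, the group is a five-membered ring with two oxygens, joined to N2 through the ring carbon between them. In the methoxymethyl member, it is an open chain: a methylene carbon on N2, with a methoxy oxygen on that carbon. In each group, the oxygens lie one atom further off from N2.

Only the kind of energy changes; level and medium stay B3LYP-D3(BJ)/def2-SVP and the gas phase; reaction energies are ranked with their signs, the more negative being the lower, and not ranked at 1.0 kcal/mol or less apart; either member's reaction energy is a difference between the reactant and the product, each at its lowest located minimum: right-hand side less left-hand side; structures are not part of the comparison: reactants and products are those of B3LYP-D3(BJ)/def2-SVP, and so are the harmonic frequencies; free energy is meant at 298.15 K, with each molecule as an ideal gas at 1 atm.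

Taken in electronic energy, the reaction energy is -35.5 kcal/mol in the 1,3-dioxolan-2-yl member's case and -31.7 kcal/mol in the methoxymethyl member's, so that the 1,3-dioxolan-2-yl member lies 3.8 kcal/mol lower.

In free energy, -33.4 kcal/mol is computed as the reaction energy of the 1,3-dioxolan-2-yl member, -29.4 kcal/mol as that of the methoxymethyl member: a difference of 4.0 kcal/mol, and the 1,3-dioxolan-2-yl member lies lower.

Subtracting the 1,3-dioxolan-2-yl member's reaction energy from the methoxymethyl member's gives the energy of a formal exchange: the methoxymethyl member's reaction forwards, the 1,3-dioxolan-2-yl member's backwards.

The shifts from electronic energy to free energy are +2.1 kcal/mol (the 1,3-dioxolan-2-yl member) and +2.3 kcal/mol (the methoxymethyl member); that takes the difference from +3.8 kcal/mol to +4.0 kcal/mol: a change of 0.2 kcal/mol.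

From 95 reactions of this class 130 pairs were formed and counted: 0.5 kcal/mol is the median size of a difference's change, 2.0 kcal/mol that of a reaction energy's shift; in eight pairs out of ten the change is 1.1 kcal/mol or less; 86 pairs can be ranked in electronic energy, and in free energy the ranking is unchanged in 70, reversed in none and lost, as too close, in 16; this pair is one of the pairs counted for the class.

For one more pair from the class, take the difference in free energy to be its value in electronic energy: within 1.1 kcal/mol of that value eight times out of ten; the ranking is kept in 70 of 86 ranked pairs; one reaction energy alone shifts by 2.0 kcal/mol in the median, at least double the 0.5 kcal/mol of a difference; the 1.1 kcal/mol reflects how the differences scatter, not how accurate the harmonic treatment is.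

This pair's own difference changes by 0.2 kcal/mol between the two settings, within the rule's 1.1 kcal/mol; and the 1,3-dioxolan-2-yl member keeps the lower reaction energy from electronic energy to free energy.

How often such an estimate holds was counted on some computed cases of the class; for further cases it may hold less often.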